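Let us begin with what the forecaster has on the board: the two structures, the bonds that change, the level, the medium and what is asked. Every number of the calculation is hidden from it. The step as drawn is `C[CH:6]=[N+:3]=[N-:4].C[C:7](C(=O)C(F)(F)F)=[CH2:1]>>C[C@H:6]1[N:3]=[N:4][CH2:1][C@:7]1(C)C(=O)C(F)(F)F`. As drawn, from left to right, this step is a 1,3-dipolar cycloaddition of a diazo compound to an alkene. Partner A is `C[CH:6]=[N+:3]=[N-:4]`, which bears N3, N4 and C6, and partner B is `[CH2:1]=[C:7](C)C(=O)C(F)(F)F`, which bears C1 and C7.

Reading the drawing, we see C6 of partner A join C7 of partner B, and N4 join C1. So two bonds form, C6-C7 and N4-C1, and the product ring has five atoms: C6, N3, N4, C1 and C7. C6-N3 drops to a single bond, and so does C7-C1. C7 carries a methyl group and the trifluoroacetyl group, and it ends as a quaternary centre.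

The forecaster reasoned that the trifluoroacetyl group would make partner B strongly electron-poor. The forecaster judged partner A to be a nucleophilic dipole with its electron-rich carbon at C6. It reasoned that joining C6 to the substituted carbon C7 would be the poorer electronic match and would build a quaternary centre. The forecaster expected that pairing to push the barrier up and the acyl group to hold it down. It reasoned that the load on C7 and the electrophilic character of C1 would pull the two forming bonds toward a similar degree of advancement. The forecaster expected C6-C7 to be slightly shorter than N4-C1, with both still long partial bonds. With both distances expected to stand clear of their final single-bond values, the transition state should be early.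

Now we turn to the calculation. What follows is electronic energy at ωB97M-V/def2-TZVP on geometries from B3LYP-D3(BJ)/def2-SVP in the gas phase, with each barrier counted from the separated molecules, wherever nothing else is named. We start the climb with a barrier of 5.0 kcal/mol above the separated molecules, in electronic energy at B3LYP-D3(BJ)/def2-SVP in the gas phase. The climb we carry forward is a barrier of 9.2 kcal/mol above the separated molecules, in electronic energy at ωB97M-V/def2-TZVP//B3LYP-D3(BJ)/def2-SVP in the gas phase. The blind forecast of 17.0 kcal/mol for the barrier in electronic energy above the separated molecules at ωB97M-V/def2-TZVP//B3LYP-D3(BJ)/def2-SVP in the gas phase lies 7.8 kcal/mol over the calculated value. Past the saddle point comes a -36.8 kcal/mol reaction energy between the separate, relaxed molecules of the two sides, in electronic energy at ωB97M-V/def2-TZVP//B3LYP-D3(BJ)/def2-SVP in the gas phase.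

What does the climb cost each partner? The partners pay to reach their transition-state shapes, and the electronic distortion energy of partner A at B3LYP-D3(BJ)/def2-SVP in the gas phase, 20.5 kcal/mol, is larger than that of partner B, 9.1 kcal/mol. Between them we then find an electronic interaction energy of -24.7 kcal/mol between the two distorted partners at the transition state at B3LYP-D3(BJ)/def2-SVP in the gas phase. Two orbital pairings stand on the board, and the gap from the HOMO of partner B to the LUMO of partner A at B3LYP-D3(BJ)/def2-SVP, 6.6 eV, is larger than the gap from the HOMO of partner A to the LUMO of partner B at B3LYP-D3(BJ)/def2-SVP, 3.3 eV.

Next we look at the forming bonds themselves. The optimised structure has C6-C7 at 2.36 Å at the transition state, and the forecast of 2.30 Å for C6-C7 is 0.06 Å shorter than the calculated value and counts as a hit. Turning to the other forming bond, we read N4-C1 at 2.04 Å; the forecast of 2.40 Å for N4-C1 is 0.36 Å longer than the calculated value. The forecast that C6-C7 would be slightly shorter than N4-C1 does not hold. For scale, the ring carries C6-C7 at 1.57 Å at the product end of the path and N4-C1 at 1.48 Å.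

Before we read bonds and charges, a word on terms: by bond order is meant the Wiberg bond order in the IAO basis, by charge the IAO charge, at B3LYP-D3(BJ)/def2-SVP. Charge has crossed between the molecules: partner A has given up 0.18 e of charge at the transition state, and partner B has taken up 0.18 e of charge at the transition state. The forming pair shows a C6-C7 bond order of 0.28 at the transition state and an N4-C1 bond order of 0.44. Among the bonds already present we find a C6-N3 bond order of 1.30, a C7-C1 bond order of 1.42 and an N3-N4 bond order of 2.21. Along the path the bonds change in one stage.

How far have the forming bonds come? C6-C7 has made 30% of its change in bond order at the transition state, and N4-C1 has made 43% of its change in bond order. On average the two forming bonds stand at 36% of their change in bond order, with a synchronicity of 0.82 at the transition state. As for the place of the saddle point along the path, the blind forecast that the transition state would be early holds: the transition state is early.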